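`C1CN(Cc2cc(Oc3[c:7]c(OC[CH:9]=[CH2:3])c(C(O)=O)cc3)c3ccccc3n2)CCC1n1cc(C)c([nH]c1=O)=O`

The bonds to look at are C9-C7 and C3-C9, in this step: `C1CN(Cc2cc(Oc3[c:7]c(OC[CH:9]=[CH2:3])c(C(O)=O)cc3)c3ccccc3n2)CCC1n1cc(C)c([nH]c1=O)=O>>Cc1c(=O)[nH]c(=O)n(C2CCN(CC2)Cc2cc(Oc3ccc(C(O)=O)c4[c:7]3[C@H:9]([CH2:3])CO4)c3c(n2)cccc3)c1`. C9-C7 forms. C3-C9 becomes single. No bond is drawn as broken. Read left to right, the step is a five-membered ring closure by an aryl radical onto an allyl group.

C7 is the ring carbon that carries the unpaired electron in the reactant. It sits between two ring carbons that each bear an oxygen: one oxygen holds the allyl group, and the other links to the quinoline. The acid group stands on the ring carbon next to the one that holds the allyl oxygen. C9 is the inner alkene carbon, joined to that oxygen through one methylene group, and C3 is the terminal alkene carbon. In the product, C3 carries the unpaired electron and stands outside the new ring, bonded to C9.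

How close are C9 and C7 at the saddle point, and how much has C3-C9 stretched there? The computed structure has C9-C7 measuring 2.38 Å in the transition state and C3-C9 at 1.34 Å in the transition state. Beside these stand C3-C9 at 1.32 Å at the path's reactant end and C3-C9 at 1.49 Å at the path's end. In the same structure, the new ring bond has C9-C7 of length 1.52 Å in the path's last minimum.

Now the energies. For these, counting starts at the path's first minimum, in gas-phase electronic energy. The origin of both geometries and energies is OrbMol v2, a neural network potential. How high is the climb to the transition state? The computation yields a barrier that comes to 3.3 kcal/mol. And where does the step finish? The ring closure comes with a -37.0 kcal/mol reaction energy between the minima at either end. The barrier comes from a single initial conformer. The potential was trained to match ωB97M-V in def2-TZVPD.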